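`C[C:4]1=[CH:6][S:2][C@@H:3]1Cc1ccccc1>>C/[C:4]([CH:6]=[S:2])=[CH:3]\Cc1ccccc1`

`CC(C)O[C@@H:3]1[C:4](C)=[CH:6][S:2]1>>CC(C)O/[CH:3]=[C:4](\C)[CH:6]=[S:2]`

Read from left to right, both reactions drawn here are of one class: each is a four-electron ring opening of a 2H-thiete.

One swap separates the two: the group on C3 is benzyl in the benzyl member and isopropoxy in the isopropoxy member. Everything else in the drawings is shared. Each reactant is a four-membered ring of one sulfur and three carbons, with one double bond in the ring and a methyl group on one ring carbon. Going round the ring: S2 is bonded to C3 and C6, C3 to C4, and C4 to C6 by the double bond; the methyl sits on C4, and C3 and C6 each carry one hydrogen. In both members one bond breaks, S2-C3, and no new bond joins atoms that were apart. The remaining changes stay within bonds already there: S2-C6 rises to a double bond, C4-C3 rises to a double bond, and C6-C4 drops to a single bond. The changed group stands directly on C3, an atom of the breaking bond: through its methylene carbon in the benzyl member, through its oxygen in the isopropoxy member. The products are open-chain thioaldehydes with S2 at the chain's end, the methyl on C4 and the changed group on C3.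

The two barriers have the same kind of zero: the reactant at its lowest located minimum; each structure is the one optimised in the gas phase, with the solvent model added by a single-point calculation; the barriers are given in electronic energy, all of them at B3LYP-D3(BJ)/def2-SVP; no lower barrier is named where the two lie within 1.0 kcal/mol.

In the gas phase one finds a barrier of 21.5 kcal/mol for the benzyl member and of 8.8 kcal/mol for the isopropoxy member; the isopropoxy member's is the lower by 12.7 kcal/mol.

The barriers in a conductor-like polarizable continuum model of acetonitrile are 20.6 kcal/mol for the benzyl member and 6.4 kcal/mol for the isopropoxy member; the isopropoxy member's is the lower by 14.2 kcal/mol.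

Between the gas phase and the conductor-like model of acetonitrile the two barriers move by -0.9 kcal/mol (the benzyl member) and -2.4 kcal/mol (the isopropoxy member): the gap (the isopropoxy member's barrier less the benzyl member's) goes from -12.7 kcal/mol to -14.2 kcal/mol and so moves by 1.5 kcal/mol.

Across 114 counted pairs of 91 reactions in this class, a barrier's move has a median size of 1.2 kcal/mol, a gap's move one of 0.4 kcal/mol, and eight of ten gaps move by no more than 0.9 kcal/mol; where the gap is called in the gas phase, in 72 pairs, the order holds in the conductor-like model of acetonitrile in 67, turns in none and is too close to call in 5; this pair is one of those counted.

If a further pair of this class is in question, the gap in the conductor-like model of acetonitrile is estimated as the gap in the gas phase, plus or minus 0.9 kcal/mol in eight cases of ten; the barriers themselves move at least twice as far: 1.2 kcal/mol in the median against 0.4 kcal/mol; none of these numbers says how accurate the continuum model is.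

With 1.5 kcal/mol, the move of this pair's gap lies beyond the allowance of 0.9 kcal/mol; the isopropoxy member has the lower barrier in the gas phase and in the conductor-like model of acetonitrile alike: the order holds.

How often such an estimate holds was counted on some computed cases of the class; for further cases it may hold less often.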